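The reactant, `N#C[C@@H]1C(=O)C=C1Br`, is a four-membered ring with one ketone carbonyl and one carbon-carbon double bond. Labelled, it is `N#C[C@@H:9]1[C:3](=O)[CH:5]=[C:6]1Br`. C3 carries the carbonyl oxygen. C5, next to it, carries a hydrogen and is double-bonded to C6. C6 carries the bromine. C9 sits between C6 and C3 and carries the cyano group and one hydrogen, and it is the one stereocentre in the molecule. The two groups worth watching stand on neighbouring ring carbons: the cyano group on C9 and the bromine on C6.

The whole change is `N#C[C@@H:9]1[C:3](=O)[CH:5]=[C:6]1Br>>N#C/[CH:9]=[C:6](\Br)[CH:5]=[C:3]=O`. One bond breaks: C3-C9. C3-C5 rises to a double bond, C6-C9 rises to a double bond, and C5-C6 drops to a single bond. C3 ends as the ketene carbon, double-bonded to oxygen and to C5.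

Both paths start from the same reactant and change exactly these bonds. What separates them is the new alkene between C6 and C9. On C9 sit the cyano group and a hydrogen; on C6 sit the bromine and C5. The Z-alkene path ends at `N#C/[CH:9]=[C:6](\Br)[CH:5]=[C:3]=O`, with the cyano group and the bromine on the same side of that double bond. The E-alkene path ends at `N#C/[CH:9]=[C:6](/Br)[CH:5]=[C:3]=O`, with the two on opposite sides and the cyano group facing C5. Anyone wanting one alkene isomer has to ask how high each of the two passes lies.

The forecaster pictured the cyano group on C9 swinging inward on the E-alkene path and outward on the Z-alkene path. The forecaster reasoned that a slim linear group would pay only a small penalty for turning inward. It argued that such an acceptor could overlap with the breaking bond when pointing inward. It thought that the cyano nitrogen would sit uneasily near the bromine in the outward channel. The forecaster expected that the E-alkene path would have the lower barrier; it guessed a size for the gap as well.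

Barriers are counted from the reactant at its lowest located minimum; unless something else is named they are given in electronic energy, in the gas phase, at ωB97M-V/def2-TZVP//B3LYP-D3(BJ)/def2-SVP. As to which path has which barrier, the blind forecast that the E-alkene path would have the lower barrier does not hold: the barrier in electronic energy above the reactant at its lowest located minimum at ωB97M-V/def2-TZVP//B3LYP-D3(BJ)/def2-SVP in the gas phase on the E-alkene path, 22.7 kcal/mol, is higher than that on the Z-alkene path, 20.5 kcal/mol. The blind forecast of 1.5 kcal/mol for the gap by which the E-alkene path would lie below the other, both barriers taken in electronic energy above the reactant at its lowest located minimum at ωB97M-V/def2-TZVP//B3LYP-D3(BJ)/def2-SVP in the gas phase, came out 3.7 kcal/mol too large.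

The bond to look at next is the one that breaks in both paths. By bond order is meant the Wiberg bond order in the IAO basis, by charge the IAO charge, at B3LYP-D3(BJ)/def2-SVP. The optimised structures have C3-C9 at 2.13 Å at the Z-alkene transition state and C3-C9 at 2.16 Å at the E-alkene transition state. Placed along the way from reactant to product, the Z-alkene transition state is central, while the E-alkene transition state is late.

Side by side, the barrier in electronic energy above the reactant at its lowest located minimum at ωB97M-V/def2-TZVP//B3LYP-D3(BJ)/def2-SVP in the gas phase of the Z-alkene path lies 2.2 kcal/mol below that of the E-alkene path. The Z-alkene path is favoured over the E-alkene path, of the paths computed.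

Now the two alkene products themselves. For these, the reaction energy in electronic energy between the separate, relaxed molecules of the two sides at ωB97M-V/def2-TZVP//B3LYP-D3(BJ)/def2-SVP in the gas phase on the E-alkene path, -8.4 kcal/mol, is lower than that on the Z-alkene path, -6.8 kcal/mol.

The two carbons of the breaking bond are the place to check for charge. The two paths are about the same in the charge on C3 and the charge on C9, all at the transition state.

For the method behind the geometries, the barrier in electronic energy above the reactant at its lowest located minimum at B3LYP-D3(BJ)/def2-SVP in the gas phase on the E-alkene path, 19.2 kcal/mol, is higher than that on the Z-alkene path, 16.1 kcal/mol.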